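At the reactant end of the path stands `Clc1ccc([C@@H:4]([CH:8]=[CH2:5])[S:2][C:7]#[N:1])cc1`, in which C4 carries a hydrogen, the para-chlorophenyl ring, S2 and C8. C8 and C5 form the vinyl group, and S2 links C4 to C7, which is triple-bonded to N1. The step as drawn is `Clc1ccc([C@@H:4]([CH:8]=[CH2:5])[S:2][C:7]#[N:1])cc1>>Clc1ccc(/[CH:4]=[CH:8]/[CH2:5][N:1]=[C:7]=[S:2])cc1`. The step drawn here, read from left to right, is a [3,3]-sigmatropic rearrangement of an allylic cyanate or thiocyanate to an isocyanate or isothiocyanate.

On the right-hand side, N1 is bonded to C5, C7 is doubly bonded to both N1 and S2, and C4 and C8 share a trans double bond. N1-C5 forms and S2-C4 breaks. C4-C8 rises to a double bond, C8-C5 drops to a single bond, C7-S2 rises to a double bond, and the triple bond N1-C7 becomes a double bond. C7 stays bonded to S2 and to N1 on both sides, so the chain of N1, C7 and S2 is held at C4 on the left and at C5 on the right; the linking atom is sulfur on the left and nitrogen on the right. The chlorinated ring is drawn alike on both sides. C4 is a stereocentre on the left and an alkene carbon on the right. At the transition state the reacting atoms N1, C7, S2, C4, C8 and C5 form a ring of six atoms.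

Two conventions apply to all that comes next. Bond orders are Wiberg bond orders in the IAO basis and charges are IAO charges. What follows is electronic energy at B3LYP-D3(BJ)/def2-SVP in the gas phase wherever nothing else is named, with each barrier counted from the minimum at the reactant end of the path.

Which of N1-C5 and S2-C4 changes first, or do the two change together? Along the path N1-C5 lags behind S2-C4. S2-C4 reaches half of its change at 33% of the stretch of the path in which the bonds change, and N1-C5 reaches half of its change at 65% of that stretch. Along the path the bonds change in one stage.

The two bonds to look at on the path are N1-C5 and S2-C4. Once 50% of the stretch of the path in which the bonds change lies behind, the electronic energy at B3LYP-D3(BJ)/def2-SVP in the gas phase has come to 11.8 kcal/mol above the minimum at the reactant end of the path; N1-C5 measures 2.27 Å (bond order 0.23), S2-C4 measures 2.68 Å (0.28).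

Where does the transition state lie? The transition state comes at 51% of the stretch of the path in which the bonds change. Judged by how far the bond changes have come at the transition state, 47% on average (under 40% early, over 60% late), the transition state is central; the per cent of the stretch says where it lies on the way, which is another measure.

How high is the barrier? The calculation gives a barrier in electronic energy above the minimum at the reactant end of the path at B3LYP-D3(BJ)/def2-SVP in the gas phase that comes to 11.8 kcal/mol. Beside it stands a barrier in electronic energy above the minimum at the reactant end of the path at ωB97M-V/def2-TZVP//B3LYP-D3(BJ)/def2-SVP in the gas phase that comes to 22.5 kcal/mol.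

Attention turns again to N1-C5 and S2-C4. Once 74% of the stretch of the path in which the bonds change lies behind, the electronic energy at B3LYP-D3(BJ)/def2-SVP in the gas phase has come to 4.5 kcal/mol above the minimum at the reactant end of the path; N1-C5 measures 1.75 Å (bond order 0.69), S2-C4 measures 2.88 Å (0.08). The path goes on beyond the point at 74% of that stretch: the energy there is still 20.8 kcal/mol above the minimum at the product end of the path. The step comes out with a -16.3 kcal/mol reaction energy in electronic energy between the minima at the two ends of the path at B3LYP-D3(BJ)/def2-SVP in the gas phase. With the geometries unchanged, a better level, ωB97M-V/def2-TZVP, gives this step a reaction energy of -7.1 kcal/mol.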